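I start with what is drawn. The nucleophile is `C[S-:2]`: a sulfur, S2, with a negative formal charge and one methyl group. The other partner is `CO[CH2:8][Br:4]`. Its carbon C8 bears two hydrogens, the bromine Br4 and the oxygen of a methoxy group. The bond S2-C8 forms. The bond C8-Br4 breaks. The products are `COCSC` and `[Br-]`. Nothing else changes its connections.

How high is the climb? From the structures one would expect an open approach to a carbon that carries two hydrogens. The forecaster reasoned that a polarizable sulfur anion should pair well with a carbon bearing a good leaving group. It reasoned that the lone pair of the neighbouring oxygen would support the reacting carbon at the saddle point, and that this should make the step very fast. The forecaster thought the polar medium would stabilise the localised charge of the free anion more than the spread charge of the transition state, so a barrier was expected to remain. For the reaction energy, the forecaster argued that a stronger bond to sulfur would replace a weaker bond to bromine, and that the charge should end on a well-stabilised bromide.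

Now I need an energy, and I fix the convention: what follows is electronic energy at ωB97M-V/def2-TZVP on geometries from B3LYP-D3(BJ)/ma-def2-SVP (with p functions on hydrogen) in a conductor-like polarizable continuum model of acetonitrile wherever nothing else is named, with each barrier counted from the separated molecules; the geometries were optimised in that medium too. With that fixed, the saddle point stands at a 0.8 kcal/mol barrier in electronic energy above the separated molecules at ωB97M-V/def2-TZVP//B3LYP-D3(BJ)/ma-def2-SVP (with p functions on hydrogen) in a conductor-like polarizable continuum model of acetonitrile. On the height of the step, the blind forecast of 7.0 kcal/mol for the barrier in electronic energy above the separated molecules at ωB97M-V/def2-TZVP//B3LYP-D3(BJ)/ma-def2-SVP (with p functions on hydrogen) in a conductor-like polarizable continuum model of acetonitrile came out 6.2 kcal/mol too high. Across the step I get a -39.6 kcal/mol reaction energy in electronic energy between the separate, relaxed molecules of the two sides at ωB97M-V/def2-TZVP//B3LYP-D3(BJ)/ma-def2-SVP (with p functions on hydrogen) in a conductor-like polarizable continuum model of acetonitrile. The blind forecast of -23.0 kcal/mol for the reaction energy in electronic energy between the separate, relaxed molecules of the two sides at ωB97M-V/def2-TZVP//B3LYP-D3(BJ)/ma-def2-SVP (with p functions on hydrogen) in a conductor-like polarizable continuum model of acetonitrile came out 16.6 kcal/mol too high.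

From where else can I count? I move the starting point and keep the saddle point, which now means a 4.7 kcal/mol barrier in electronic energy above the complex of the two partners at ωB97M-V/def2-TZVP//B3LYP-D3(BJ)/ma-def2-SVP (with p functions on hydrogen) in a conductor-like polarizable continuum model of acetonitrile. At the geometry's own level, counted from the complex of the two partners the barrier in electronic energy at B3LYP-D3(BJ)/ma-def2-SVP (with p functions on hydrogen) in a conductor-like polarizable continuum model of acetonitrile is 3.2 kcal/mol higher than counted from the separated molecules. Keep basis-set superposition in mind: with a double-zeta basis, partners that sit close use each other's basis functions, so the complex and the saddle point both come out a few kcal/mol too low relative to the separated molecules.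

Next I keep the geometries and change the level: on the geometries optimised at B3LYP-D3(BJ)/ma-def2-SVP (with p functions on hydrogen), the saddle point's and those of the minima on both sides, the barrier in electronic energy above the separated molecules in a conductor-like polarizable continuum model of acetonitrile comes to -0.8 kcal/mol at B3LYP-D3(BJ)/ma-def2-SVP (with p functions on hydrogen), 0.2 kcal/mol at M06-2X/def2-TZVP, 0.0 kcal/mol at PBE0-D3(BJ)/def2-TZVP, 1.7 kcal/mol at ωB97X-D/def2-TZVP and 0.8 kcal/mol at ωB97M-V/def2-TZVP.

The medium comes at the end. For dichloromethane, going from the gas phase to a conductor-like polarizable continuum model of dichloromethane at B3LYP-D3(BJ)/ma-def2-SVP (with p functions on hydrogen), both on the geometries optimised in a conductor-like polarizable continuum model of acetonitrile, in electronic energy, raises the barrier, counted from the separated molecules, by 15.0 kcal/mol. For acetonitrile, going from the gas phase to a conductor-like polarizable continuum model of acetonitrile at B3LYP-D3(BJ)/ma-def2-SVP (with p functions on hydrogen), both on the geometries optimised in a conductor-like polarizable continuum model of acetonitrile, in electronic energy, raises the barrier, counted from the separated molecules, by 16.4 kcal/mol. For water, going from the gas phase to a conductor-like polarizable continuum model of water at B3LYP-D3(BJ)/ma-def2-SVP (with p functions on hydrogen), both on the geometries optimised in a conductor-like polarizable continuum model of acetonitrile, in electronic energy, raises the barrier, counted from the separated molecules, by 16.7 kcal/mol.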